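In `CCC(=O)[c:10]1[n:11][n:4][cH:2][n:8][n:7]1.[CH:9]#[CH:5]>>CCC(=O)[C@@:10]12[N:11]=[N:4][C@@H:2]([N:8]=[N:7]1)[CH:5]=[CH:9]2`, the reacting ring carbon C10 carries a propanoyl group, attached through its carbonyl carbon, and the reacting ring carbon C2, across the ring from it, carries one hydrogen. As drawn, from left to right, this step is a Diels-Alder reaction of an azine with an alkyne. The azine `CCC(=O)[c:10]1[n:11][n:4][cH:2][n:8][n:7]1` is a six-membered ring of four nitrogen atoms and two carbon atoms, in the sequence C10, N11, N4, C2, N8, N7, and each ring carbon stands between two nitrogen atoms. The alkyne `[CH:9]#[CH:5]` is ethyne, with one hydrogen on each of C9 and C5. The product `CCC(=O)[C@:10]12[CH:9]=[CH:5][C@H:2]([N:8]=[N:7]1)[N:4]=[N:11]2` is bicyclic: C10 and C2 are its two bridgeheads, linked by three bridges of two atoms each, namely N11 and N4, N7 and N8, and C9 and C5. Two new bonds join the molecules: C10-C9 forms and C2-C5 forms. No bond is lost outright. C10-N7 drops to a single bond, as do C10-N11, N4-C2 and N8-C2. N7-N8 rises to a double bond, and so does N11-N4. C9-C5 drops to a double bond. On the product side, C10 bears the propanoyl group, N7, N11 and C9, and C2 bears its hydrogen, N4, N8 and C5. The energies are electronic, in the gas phase; each reaction energy is taken between the separate, relaxed molecules of the two sides; both levels are run on one set of geometries, from B3LYP-D3(BJ)/def2-SVP. This step's reaction energy is -46.1 kcal/mol at B3LYP-D3(BJ)/def2-SVP and -41.4 kcal/mol at B3LYP-D3(BJ)/def2-TZVP; the shift is +4.7 kcal/mol. Over 182 counted steps of this class, the shift has its median at +5.2 kcal/mol; +4.1 kcal/mol to +6.1 kcal/mol holds eight of ten; this step is among those counted and lies inside that span. For a further step of this class, its reaction energy at B3LYP-D3(BJ)/def2-SVP plus 5.2 kcal/mol stands for the one at B3LYP-D3(BJ)/def2-TZVP, usually to within 1.1 kcal/mol (how far that span reaches from its median); the margin is on the shift between the two levels alone, not on how accurate either level is. For this step the rule yields -46.1 kcal/mol plus 5.2 kcal/mol, that is -40.9 kcal/mol; at B3LYP-D3(BJ)/def2-TZVP the calculation gives -41.4 kcal/mol, 0.5 kcal/mol away, inside the margin; the rule aside, 4.7 kcal/mol separates the value at B3LYP-D3(BJ)/def2-SVP from the value at B3LYP-D3(BJ)/def2-TZVP.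

How often such an estimate holds was counted on some computed cases of the class; for further cases it may hold less often.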